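`Fc1cc(F)cc([C:4](=[O:3])[SiH3:8])c1`

What exactly changes between the two sides of this step, and what does each side look like?

Start with the groups around the reacting atoms: carbon C4 bears oxygen O3, silicon Si8 and an aryl ring, as the drawing shows: `Fc1cc(F)cc([C:4](=[O:3])[SiH3:8])c1>>Fc1cc(F)cc([C:4][O:3][SiH3:8])c1`. The step drawn here, read from left to right, is a 1,2-shift of silicon from carbon to oxygen in an acylsilane.

On the left stands the acylsilane, with a double bond from C4 to O3. O3 has no partner other than C4 on this side. Si8 carries three hydrogens in addition to its bond to C4. The aryl group is a phenyl ring with two fluorine atoms, each meta to the ring carbon that holds C4.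

On the right stands a neutral carbene with a silyloxy group. C4 has two bonds as drawn, one to the ring carbon and one to O3, and it bears no formal charge. O3 bridges C4 and Si8 through two single bonds.

Now compare the bonds between the labelled atoms. Si8-O3 is the new bond on the product side. Si8-C4 is gone from that side. C4-O3 drops to a single bond.

Electronic energies in the gas phase are used throughout; each reaction energy is taken between the reactant and the product, each at its lowest located minimum; the two levels differ in how the energy is computed, not in the structures: the geometries are those of B3LYP-D3(BJ)/def2-SVP. From B3LYP/def2-SVP to B3LYP-D3(BJ)/def2-SVP this step's reaction energy goes from 31.2 kcal/mol to 32.9 kcal/mol: a shift of +1.7 kcal/mol. In this class, with 105 steps counted, the same change of level shifts the reaction energy by +1.8 kcal/mol in the median, by +0.9 kcal/mol to +2.8 kcal/mol in eight of ten; this step is among those counted and lies inside that span. As to a further step of the class, add 1.8 kcal/mol to its reaction energy at B3LYP/def2-SVP to estimate the one at B3LYP-D3(BJ)/def2-SVP, give or take 1.0 kcal/mol, that span's farthest reach from its median; what the margin covers is the shift's spread among the counted steps, not the error of either level. Worked on this step, 31.2 kcal/mol plus 1.8 kcal/mol makes 33.0 kcal/mol; the calculation at B3LYP-D3(BJ)/def2-SVP has 32.9 kcal/mol; the two values lie 0.1 kcal/mol apart, inside the margin.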